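On the board we have two molecules, `C[Si](C)(C)Oc1cnc[c:4]([N:8]=[N+:2]=[N-:1])[n:9]1` and `CN(C)C(=O)c1cnc[c:4]([N:8]=[N+:2]=[N-:1])[n:9]1`. Each is a six-membered ring with two ring nitrogens and an azide group on C4. N8 is the azide nitrogen attached to C4, and N1 is the far end of the azide. C4 is bonded to the ring nitrogen N9. The other neighbour of N9 is the ring carbon that bears the varied group: trimethylsiloxy in the first molecule, dimethylcarbamoyl in the second. Let us write out the step for the first one: `C[Si](C)(C)Oc1cnc[c:4]([N:8]=[N+:2]=[N-:1])[n:9]1>>C[Si](C)(C)Oc1cnc[c:4]2[n:8][n:2][n:1][n:9]12`. The bond drawn as new is N9-N1. The product, `C[Si](C)(C)Oc1cnc[c:4]2[n:8][n:2][n:1][n:9]12`, has a five-membered ring fused to the six-membered one. The varied group therefore stands on neither atom of the new bond; it stands next to N9.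

What would we look for from the structures alone? The forecaster pictured the closure as an attack of the N9 lone pair on the end of the azide. It reasoned that anything putting electron density on N9 should ease that attack. It expected the oxygen of the trimethylsiloxy group to donate into the ring and make N9 a better nucleophile. It reasoned that the carbonyl of the dimethylcarbamoyl group would withdraw density from the ring and make N9 less nucleophilic. The forecaster concluded that the trimethylsiloxy member would have the lower barrier. It guessed a figure for the gap as well.

Unless something else is named, barriers are counted from the minimum at the reactant end of the path and given in electronic energy, in the gas phase, at ωB97M-V/def2-TZVP//B3LYP-D3(BJ)/def2-SVP. Now the order of the two members. The blind forecast that the trimethylsiloxy member would have the lower barrier does not hold: the barrier in electronic energy above the minimum at the reactant end of the path at ωB97M-V/def2-TZVP//B3LYP-D3(BJ)/def2-SVP in the gas phase for the dimethylcarbamoyl member, 21.0 kcal/mol, is lower than that for the trimethylsiloxy member, 24.1 kcal/mol. The blind forecast of 2.0 kcal/mol for the gap by which the trimethylsiloxy member would lie below the other, both barriers taken in electronic energy above the minimum at the reactant end of the path at ωB97M-V/def2-TZVP//B3LYP-D3(BJ)/def2-SVP in the gas phase, came out 5.1 kcal/mol too large. Written as one difference, the barrier in electronic energy above the minimum at the reactant end of the path at ωB97M-V/def2-TZVP//B3LYP-D3(BJ)/def2-SVP in the gas phase of the trimethylsiloxy member lies 3.1 kcal/mol above that of the dimethylcarbamoyl member.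

We turn to the two transition states, and one more convention goes on the board: bond orders are Wiberg bond orders in the IAO basis and charges are IAO charges, at B3LYP-D3(BJ)/def2-SVP. The varied group stands next to N9, and the bond to ask about is N9-N1. How far has it come? The share of its change in bond order that N9-N1 has made at the transition state of the dimethylcarbamoyl member, 39%, and that at the transition state of the trimethylsiloxy member, 43%, are about the same. As for position on the path, the transition state of the trimethylsiloxy member is central, and the transition state of the dimethylcarbamoyl member is early.

Next, the two ends of the new bond. The charge on N9 at the transition state of the dimethylcarbamoyl member, -0.16 e, is more positive than that at the transition state of the trimethylsiloxy member, -0.19 e. At the N1 end we have -0.10 e on N1 at the transition state of the trimethylsiloxy member, beside -0.08 e on N1 at the transition state of the dimethylcarbamoyl member.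

Where does each step end? The reaction energy in electronic energy between the minima at the two ends of the path at ωB97M-V/def2-TZVP//B3LYP-D3(BJ)/def2-SVP in the gas phase for the trimethylsiloxy member, 3.5 kcal/mol, is higher than that for the dimethylcarbamoyl member, -2.0 kcal/mol.

We close with the barriers at the level used for the geometries. The trimethylsiloxy member has a barrier of 24.4 kcal/mol in electronic energy above the minimum at the reactant end of the path at B3LYP-D3(BJ)/def2-SVP in the gas phase for the trimethylsiloxy member. The dimethylcarbamoyl member shows a barrier of 21.9 kcal/mol in electronic energy above the minimum at the reactant end of the path at B3LYP-D3(BJ)/def2-SVP in the gas phase for the dimethylcarbamoyl member.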